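In `C[B:2](C)[CH2:7]/[CH:4]=[CH:9]/C1CC1>>C[B:2](C)[C@@H:9](C1CC1)[CH:4]=[CH2:7]` the bond B2-C9 has to be made and the bond B2-C7 has to be broken. As drawn, from left to right, this step is a 1,3-borotropic shift of an allylboron compound. The reactant `C[B:2](C)[CH2:7]/[CH:4]=[CH:9]/C1CC1` is a neutral boron compound: B2 carries three carbon substituents, namely two methyl groups and the methylene carbon C7, and it bears no formal charge. From C7 the chain runs to C4, and C4 is joined by a double bond to C9. That double bond is drawn trans, with C7 on C4 and the cyclopropyl group on C9 lying on opposite sides. C7 carries two hydrogens, while C4 and C9 carry one each. The reactant has no stereocentre. The three-membered carbon ring of the cyclopropyl group holds no labelled atom, and none of its bonds changes as drawn. The two methyl groups on boron also stay as drawn. Four bonds change in all. B2-C9 forms and B2-C7 breaks. C7-C4 rises to a double bond, and C4-C9 drops to a single bond. The three carbons stay linked in one chain, and the boron stands at the opposite end of it. New in the product `[CH2:7]=[CH:4][C@@H:9]([B:2](C)C)C1CC1` are the bond B2-C9 and the double bond C7-C4: C9 now bears boron, the cyclopropyl group, C4 and one hydrogen, and it is a stereocentre drawn in one configuration, while C7 is a methylene end with two hydrogens and no bond to boron. On geometries from B3LYP-D3(BJ)/def2-SVP throughout: electronic energies in the gas phase, with barriers from the reactant at its lowest located minimum. From B3LYP-D3(BJ)/def2-SVP to B3LYP-D3(BJ)/def2-TZVP this step's barrier goes from 16.2 kcal/mol to 17.9 kcal/mol: by +1.7 kcal/mol. Its class, 131 steps computed alike, has a median of +2.1 kcal/mol for that change, with eight of ten from +1.6 kcal/mol to +3.0 kcal/mol: this step lies inside that span. In eight of ten or more of these steps the class's median, added to the barrier at B3LYP-D3(BJ)/def2-SVP, gave the barrier at B3LYP-D3(BJ)/def2-TZVP to within 0.9 kcal/mol: on a next step of the class computed alike allow for that much. For this step too the sum came within the allowance: 18.3 kcal/mol, 0.4 kcal/mol from its barrier at B3LYP-D3(BJ)/def2-TZVP; taken as it is, the barrier at B3LYP-D3(BJ)/def2-SVP misses that at B3LYP-D3(BJ)/def2-TZVP by 1.7 kcal/mol; this step is itself among the 131 steps counted.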